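We begin the way the forecaster began, with nothing on the board but the drawing. Here it is: `Fc1c(F)c(F)c([C:5](=[O:3])[CH2:6][SiH3:8])c(F)c1F>>Fc1c(F)c(F)c([C:5]([O:3][SiH3:8])=[CH2:6])c(F)c1F`. The step drawn here, read from left to right, is a 1,3-shift of a silyl group from carbon to oxygen. Let us read the drawing slowly before anyone reaches for a number. C5 carries the pentafluorophenyl ring and the carbonyl oxygen O3, and C6 carries the silyl group. On the right-hand side Si8 is bonded to O3 and C6 has become a methylene end. Si8-C6 breaks and Si8-O3 forms. C5-O3 drops to a single bond and C6-C5 rises to a double bond.

The forecaster pictured silicon bound to C6 and O3 at once, in a cyclic arrangement closed through C5. It reasoned that silicon would readily expand its coordination. It also reasoned that the new bond to oxygen would be much stronger than the bond to carbon, which should make the migration feasible. The forecaster argued that the pentafluorophenyl ring should stabilise negative charge on the carbon-oxygen fragment. It mistakenly thought that the ring should also make O3 a better nucleophile toward silicon, when this electron-withdrawing ring in fact makes O3 a poorer one. On the forecaster's reasoning, both effects should lower the barrier. The forecaster expected awkward angles at silicon and at C6, and it reasoned that these should keep the barrier up. For the geometry, the forecaster expected Si8-C6 stretched beyond its normal length. It expected Si8-O3 close to a normal single bond but distinctly longer. The forecaster judged that both bonds should be partly present at the transition state. It concluded that the transition state would be central.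

Now we turn to the calculation, and we take the shape of the path to start with. The path has a single stage. Its saddle point carries a single imaginary frequency of 493i cm-1. We can ask how that motion divides between the two bonds at silicon. Si8-O3 makes up 34% of the stretching of the two forming and breaking bonds in the imaginary mode, and Si8-C6 makes up 66% of the stretching of the two forming and breaking bonds in the imaginary mode.

Next we look at the distances, beginning with the bond that is lost. The optimised geometry has Si8-C6 at 1.91 Å at the reactant end of the path, and next comes Si8-C6 at 2.26 Å at the transition state. The forecast of 2.25 Å for Si8-C6 was 0.01 Å too short, which counts as a hit. We move over to the oxygen side of silicon. The silyl enol ether on the right has Si8-O3 at 1.69 Å at the product end of the path. Its counterpart on the path is Si8-O3 at 1.93 Å at the transition state. The forecast of 2.05 Å for Si8-O3 was 0.12 Å too long, which counts as a hit.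

Distances are one scale, and electrons give us another. For the question of how far the bonds have come, the bond orders are of Wiberg's kind, in the IAO basis and the charges are IAO charges, at B3LYP-D3(BJ)/def2-SVP. Around silicon the calculation has an Si8-O3 bond order of 0.44 at the transition state beside an Si8-C6 bond order of 0.41. In the carbon-oxygen frame we read a C6-C5 bond order of 1.36 beside a C5-O3 bond order of 1.36. Let us put each silicon bond on its own scale. Si8-O3 stands at 56% of its change in bond order, and Si8-C6 stands at 54% of its change in bond order. The two forming and breaking bonds have made 55% of their change in bond order on average. The blind forecast that the transition state would be central holds: the transition state is central.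

We can also follow the three atoms that exchange partners. For silicon we set Si8 with a charge of 0.64 e at the reactant end of the path beside Si8 with a charge of 0.75 e at the transition state. For the oxygen we have O3 with a charge of -0.38 e at the reactant end of the path beside O3 with a charge of -0.49 e at the transition state. For the carbon we have C6 with a charge of -0.57 e at the reactant end of the path beside C6 with a charge of -0.51 e at the transition state.

That leaves the energies, and we need to fix the convention on the board. Please unless the sentence names something else, read every energy as electronic energy at ωB97X-D/def2-TZVP on geometries from B3LYP-D3(BJ)/def2-SVP in the gas phase and every barrier as measured from the minimum at the reactant end of the path. Across the whole step the calculation has a reaction energy of -8.2 kcal/mol between the minima at the two ends of the path, in electronic energy at ωB97X-D/def2-TZVP//B3LYP-D3(BJ)/def2-SVP in the gas phase. For the climb to the saddle point we write down a barrier that comes to 29.8 kcal/mol above the minimum at the reactant end of the path, in electronic energy at ωB97X-D/def2-TZVP//B3LYP-D3(BJ)/def2-SVP in the gas phase. The blind forecast of 28.0 kcal/mol for the barrier in electronic energy above the minimum at the reactant end of the path at ωB97X-D/def2-TZVP//B3LYP-D3(BJ)/def2-SVP in the gas phase was 1.8 kcal/mol too low, which counts as a hit.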